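What has to happen to the bonds in `C/[N:8]=[CH:5]/[O:7][c:6]1ccccn1>>C[N:8]([CH:5]=[O:7])[c:6]1ccccn1`, and what does the step come to between its two sides?

The bond to be made is C6-N8, and the bond to be broken is C6-O7. The step drawn here, read from left to right, is a Chapman rearrangement. The reactant, `C/[N:8]=[CH:5]/[O:7][c:6]1ccccn1`, is a formimidate that carries a pyridine ring on its oxygen. That ring has six atoms, one of them a nitrogen. The product, `C[N:8]([CH:5]=[O:7])[c:6]1ccccn1`, is a formamide, a tertiary amide with a single hydrogen on its carbonyl carbon. The two structures are isomers. C6 is the ring carbon next to the ring nitrogen, and it changes partner: on the left it is bonded to O7, on the right to N8. In the reactant, O7 links C6 and C5 by single bonds, and C5 and N8 share a double bond. C5 bears one hydrogen and stands between O7 and N8 on both sides of the arrow. N8 bears a methyl group. C5-N8 drops to a single bond, and in the product N8 links three carbons: C5, C6 and the methyl carbon. O7-C5 rises to a double bond, and O7 is the carbonyl oxygen of the product.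

Both reaction energies are taken between the reactant and the product, each at its lowest located minimum, the reactant side's energy being taken off the product side's; throughout this class one molecule becomes another; everything here is at B3LYP-D3(BJ)/def2-SVP in the gas phase, the geometries and harmonic frequencies too; 298.15 K, every species an ideal gas at 1 atm. A correction of +1.2 kcal/mol leads from this step's reaction energy of -24.1 kcal/mol in electronic energy to -22.9 kcal/mol in free energy. By itself the entropy term is +0.5 kcal/mol: no molecule is gained or lost, so little free motion is traded for vibration or back; zero-point energy and thermal enthalpy make up the other +0.7 kcal/mol of the correction. For the 14,077 computed steps of whatever class in which one molecule becomes another, the largest with 26 non-hydrogen atoms, 0.0 kcal/mol is the median correction, and from -1.7 kcal/mol to +2.8 kcal/mol lie four in five; where no class is known, nothing is added to the electronic reaction energy; keep a margin of 2.8 kcal/mol. Within the class, over 151 counted steps, the correction has its median at +1.0 kcal/mol; +0.4 kcal/mol to +1.9 kcal/mol holds four of five; this step's own correction lies inside that range. The finer rule puts the reaction energy in free energy of a further step of the class at its electronic reaction energy plus 1.0 kcal/mol, margin 0.9 kcal/mol, as far as that range reaches from the median; such a margin covers the correction alone and says nothing of how accurate either reaction energy is. Here the rule by the count of molecules leaves -24.1 kcal/mol as it stands, and the calculation gives -22.9 kcal/mol: a gap of 1.2 kcal/mol, inside that rule's margin of 2.8 kcal/mol. The class's rule yields -24.1 kcal/mol plus 1.0 kcal/mol, that is -23.1 kcal/mol, and leaves 0.2 kcal/mol to the computed -22.9 kcal/mol: inside the class's margin of 0.9 kcal/mol; the nearer estimate is the class's.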